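Which bonds have to be made and broken in `CCC(=O)c1ccc([CH2:6][c:1]2[n:4][o:2][c:8](=O)[o:5]2)cc1>>CCC(=O)c1ccc([CH2:6][N:4]=[C:1]=[O:5])cc1.O=[C:8]=[O:2]`? C6-N4 forms, C6-C1 breaks, N4-O2 breaks and C8-O5 breaks. As drawn, from left to right, this step is a loss of carbon dioxide from a dioxazolone to an isocyanate (the Lossen type).

What do you have on the left? One molecule, `CCC(=O)c1ccc([CH2:6][c:1]2[n:4][o:2][c:8](=O)[o:5]2)cc1`: a benzene ring with a propanoyl group on one carbon and, para to it, a methylene group that carries a five-membered ring. Take that ring atom by atom, and you meet C1, N4, O2, C8 and O5, with O5 bonded back to C1. C8 holds an exocyclic carbonyl oxygen, and C1 holds the methylene carbon, C6.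

And on the right? Two molecules. One is the isocyanate `CCC(=O)c1ccc([CH2:6][N:4]=[C:1]=[O:5])cc1`, where the chain runs from C6 through N4 and C1 to O5. The other is carbon dioxide, `O=[C:8]=[O:2]`, with C8 as its carbon, O2 as one of its oxygens and the exocyclic oxygen as the second.

Which ring bonds stay in place with a new order? C1-O5 rises to a double bond, and O2-C8 rises to a double bond.

What sits at the reacting atoms? C6 is a benzylic carbon bearing two hydrogens. N4 and O2 share the ring's sole nitrogen-oxygen bond. You will see that N4 carries no carbon substituent outside the ring on the left, and that it carries C6 on the right.

Both reaction energies are taken between the separate, relaxed molecules of the two sides, the reactant side's energy being taken off the product side's; geometries, harmonic frequencies and energies are all computed at B3LYP-D3(BJ)/def2-SVP in the gas phase; throughout this class one molecule becomes two. This step's reaction energy: -38.7 kcal/mol in electronic energy, -41.3 kcal/mol with zero-point energy; the correction is -2.6 kcal/mol. Every vibration keeps some energy even at absolute zero, its zero-point energy; one molecule ends as two, so some vibrations have turned into free motion, and the product side holds less zero-point energy. For the 8,144 computed steps of whatever class in which one molecule becomes two, the largest with 24 non-hydrogen atoms, -3.8 kcal/mol is the median correction, and from -5.0 kcal/mol to -2.4 kcal/mol lie four in five; where no class is known, take 3.8 kcal/mol off the electronic reaction energy and keep a margin of 1.4 kcal/mol. In this class by itself 256 steps are counted: a median correction of -2.6 kcal/mol, with four in five from -2.8 kcal/mol to -2.5 kcal/mol; the step told here stands inside that range. With the class known, take 2.6 kcal/mol off a further step's electronic reaction energy to get the one with zero-point energy, with a margin of 0.2 kcal/mol, as far as that range reaches from the median; neither margin says how accurate a reaction energy is at this level: each measures the spread of the correction. For this step the count of molecules alone leads to -42.5 kcal/mol, the calculation to -41.3 kcal/mol: a gap of 1.2 kcal/mol, inside the count's margin of 1.4 kcal/mol. With the class's median, -38.7 kcal/mol less 2.6 kcal/mol, the estimate for this step, -41.3 kcal/mol, meets the computed value to the tenth; the nearer estimate is the class's.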